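Question: what does "the barrier" mean for the ring closure between `CCC#[N+][O-]` and `C=C(Cl)C(=O)OC`, and which numbers can carry that name?

Start with the structures as drawn. In `CC[C:3]#[N+:2][O-:6]` the carbon C3 bears an ethyl group and is triply bonded to N2, which carries a formal positive charge; O6 on N2 carries the formal negative charge. In `COC(=O)[C:5](Cl)=[CH2:9]` the carbon C5 bears a chlorine and a methyl ester group, and C9 is an unsubstituted methylene end. The product `CC[C:3]1=[N:2][O:6][CH2:9][C@:5]1(Cl)C(=O)OC` shows what must happen. C3-C5 forms and O6-C9 forms. C3-N2 drops to a double bond, and C5-C9 drops to a single bond. The reacting atoms C3, N2, O6, C9 and C5 make up a ring of five atoms at the saddle point, and there the ester carbonyl group is s-trans to the reacting C5-C9 double bond.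

How high is this saddle point, and how does the answer depend on what is counted? A convention comes before any value: barriers are counted from the separated molecules; unless something else is named they are given in electronic energy, in the gas phase, at ωB97M-V/def2-TZVP//B3LYP-D3(BJ)/def2-SVP. On that footing the calculation finds a 10.7 kcal/mol barrier in electronic energy above the separated molecules at ωB97M-V/def2-TZVP//B3LYP-D3(BJ)/def2-SVP in the gas phase.

Now the kind of energy, one correction at a time. With the vibrational ground level included, going from electronic energy to electronic energy with zero-point energy at B3LYP-D3(BJ)/def2-SVP in the gas phase moves the barrier, counted from the separated molecules, by 0.9 kcal/mol, which counts as about the same. The enthalpy of activation is the difference in heat content between the saddle point and the starting molecules, thermal terms included. For this step, going from electronic energy to enthalpy at B3LYP-D3(BJ)/def2-SVP in the gas phase moves the barrier, counted from the separated molecules, by 0.4 kcal/mol, which counts as about the same. What does the free energy do? Here going from electronic energy to free energy (harmonic, 1 atm) at B3LYP-D3(BJ)/def2-SVP in the gas phase raises the barrier, counted from the separated molecules, by 14.3 kcal/mol. With the low modes treated separately, going from electronic energy to free energy (low modes after Grimme, 1 atm) at B3LYP-D3(BJ)/def2-SVP in the gas phase raises the barrier, counted from the separated molecules, by 14.7 kcal/mol. With the other standard state, the same saddle point has a 23.1 kcal/mol barrier in free energy (harmonic, 1 M) above the separated molecules at ωB97M-V/def2-TZVP//B3LYP-D3(BJ)/def2-SVP in the gas phase.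

Next the level of theory, on unchanged geometries: keeping the structures of the saddle point and of the minima on both sides as B3LYP-D3(BJ)/def2-SVP gave them, the barrier in electronic energy above the separated molecules in the gas phase is 5.9 kcal/mol at B3LYP-D3(BJ)/def2-SVP, 5.3 kcal/mol at B3LYP-D3(BJ)/6-31G(d), 11.0 kcal/mol at M06-2X/6-311+G(d,p), 9.6 kcal/mol at M06-2X/6-31G(d) and 10.7 kcal/mol at ωB97M-V/def2-TZVP. Against the level of the geometry itself, going from B3LYP-D3(BJ)/def2-SVP to B3LYP-D3(BJ)/6-31G(d)//B3LYP-D3(BJ)/def2-SVP, in electronic energy in the gas phase, moves the barrier, counted from the separated molecules, by 0.6 kcal/mol, which counts as about the same. For one of the other functional's two basis sets, going from B3LYP-D3(BJ)/def2-SVP to M06-2X/6-31G(d)//B3LYP-D3(BJ)/def2-SVP, in electronic energy in the gas phase, raises the barrier, counted from the separated molecules, by 3.6 kcal/mol. For the second of them, going from B3LYP-D3(BJ)/def2-SVP to M06-2X/6-311+G(d,p)//B3LYP-D3(BJ)/def2-SVP, in electronic energy in the gas phase, raises the barrier, counted from the separated molecules, by 5.1 kcal/mol.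

The medium comes at the end. For toluene in one continuum model, going from the gas phase to a conductor-like polarizable continuum model of toluene at B3LYP-D3(BJ)/def2-SVP, in electronic energy, raises the barrier, counted from the separated molecules, by 1.4 kcal/mol; in the second model, going from the gas phase to the SMD (solvation model based on density) continuum model of toluene at B3LYP-D3(BJ)/def2-SVP, in electronic energy, raises the barrier, counted from the separated molecules, by 2.1 kcal/mol. For acetonitrile, going from the gas phase to a conductor-like polarizable continuum model of acetonitrile at B3LYP-D3(BJ)/def2-SVP, in electronic energy, raises the barrier, counted from the separated molecules, by 2.7 kcal/mol, and going from the gas phase to the SMD (solvation model based on density) continuum model of acetonitrile at B3LYP-D3(BJ)/def2-SVP, in electronic energy, raises the barrier, counted from the separated molecules, by 2.5 kcal/mol.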